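What can anyone know before a single number exists? The forecaster could see the drawn structures and the bonds that change, and it could see no energy and no length. The reaction as drawn is `O(C)c1cccc(c1S)C(=O)[N:7]([CH2:2])C1CCCC1.[CH2:4]=[CH:1]C#N>>C1CCC([N:7]([CH2:2][CH2:4][CH:1]C#N)C(c2cccc(c2S)OC)=O)C1`. In kind, the step is an addition of a carbon radical to an alkene that carries an acceptor group. In the drawing, C2 is a methylene carbon bound to the amide nitrogen N7, and C4 is the terminal carbon of the alkene, with the cyano group on C1. The bond that forms is C2-C4.

How reactive is C2? The forecaster reasoned that the lone pair on N7 should stabilise the radical only moderately, since that pair would also be engaged with the amide carbonyl. It thought the radical would stay fairly reactive and nucleophilic.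

And the alkene? The forecaster judged acrylonitrile to be electron-poor, with a low-lying acceptor orbital. That polar match should lower the barrier, with some charge flowing toward the alkene. Attack at the terminal C4 was expected to be easy.

What else should enter the barrier? The forecaster reasoned that part of the attraction holding the two partners together would be lost at the saddle point, and that this should add a little to the barrier.

What should the new bond look like? The forecaster reasoned that a sigma bond replacing a pi bond should make the step exothermic. With a barrier of that kind, the transition state should be early, and the forming C2-C4 bond should be long.

Before any of this can be tested, where do the numbers come from? OrbMol v2 (a neural network potential) gave the energies and coordinates. As to the energies, the measure is gas-phase electronic energy, from the partners' complex.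

How high is the climb, then? The calculation arrives at a 7.3 kcal/mol barrier. The blind guess of 7.5 kcal/mol for the barrier ended up 0.2 kcal/mol too high. One conformer and arrangement of the partners was followed, and a lower one may exist.

How much energy does the step give up? The balance comes to a reaction energy of -20.2 kcal/mol from start to end of the path.

What has to be known next is the geometry. C4-C1 turns into a single bond as drawn. The optimised structures have C4-C1 at 1.33 Å at the start of the path, a C4-C1 distance of 1.36 Å at the transition state and a C4-C1 distance of 1.49 Å at the path's end.

N7-C2 is drawn as a single bond on both sides, so the drawing alone cannot say whether it changes. The computed structures show N7-C2 of length 1.37 Å at the path's start, an N7-C2 distance of 1.38 Å in the transition structure and an N7-C2 distance of 1.46 Å at the path's end.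

That leaves the bond that forms, and the question of how long it is at the saddle point. The optimised structures place a C2-C4 distance of 1.55 Å in the path's last minimum and a C2-C4 distance of 2.26 Å in the transition state. The forecast of 2.30 Å for C2-C4 turned out 0.04 Å too long. The potential was built to copy ωB97M-V with def2-TZVPD.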